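Let us stand at the reactant end of the path, where every bond is still as it is drawn. You have two molecules in front of you. One is the azide `N#CC[N:3]=[N+:4]=[N-:8]`, with a chain of three nitrogen atoms: N3 carries the cyanomethyl group, N4 sits in the middle with the formal positive charge, and N8 is the terminal atom with the formal negative charge. The other is the alkene `C[C:7](CO)=[CH2:6]`, whose double bond joins the methylene end C6 to C7, and C7 carries a methyl group and a hydroxymethyl group.

What has to happen to reach `C[C@@:7]1(CO)[N:8]=[N:4][N:3](CC#N)[CH2:6]1`? Read the product ring atom by atom: N3, N4, N8, C7, C6, and round to N3 again. That is a ring of five atoms, so two bonds form. N3-C6 is a new bond, and N8-C7 is a new bond. C6-C7 drops to a single bond. Inside the nitrogen chain, N3-N4 drops to a single bond, and the formal charges on N4 and N8 are gone in the drawn product.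

Now the open questions. Where along the path does the transition state lie? How high is it? Do the bond changes come in a single sweep or in separate episodes? How far apart are the atoms of the two new bonds at the top?

You need two conventions for what comes next. On the bonding side, charges are IAO charges and bond orders are Wiberg bond orders in the IAO basis. On the energy side, unless something else is named, an energy here is an electronic energy at B3LYP-D3(BJ)/def2-SVP in the gas phase, and a barrier is counted from the complex of the two partners.

Take the manner of the change. In the calculation, along the path the bonds change in one stage. You can pin each new bond to its own marker: N3-C6 reaches half of its change at 53% of the stretch of the path in which the bonds change, and N8-C7 reaches half of its change at 53% of that stretch.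

Now walk to the top of the profile and look at the two gaps, from N3 to C6 and from N8 to C7. The reacting atoms form a ring of five atoms there, and at 39% of the stretch of the path in which the bonds change the electronic energy at B3LYP-D3(BJ)/def2-SVP in the gas phase is 17.8 kcal/mol above the complex of the two partners, with N3-C6 at 2.18 Å (bond order 0.31), N8-C7 at 2.22 Å (0.31). Is that the saddle point itself? Yes: the transition state lies at 39% of the stretch of the path in which the bonds change. And how do you classify it? Judged by how far the bond changes have come, the transition state is early.

How high is the climb, then? The path's own answer is a 17.8 kcal/mol barrier in electronic energy above the complex of the two partners at B3LYP-D3(BJ)/def2-SVP in the gas phase. A single-point energy on the same geometries yields a 22.4 kcal/mol barrier in electronic energy above the complex of the two partners at ωB97M-V/def2-TZVP//B3LYP-D3(BJ)/def2-SVP in the gas phase.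

What remains is the product end. Keep your eye on the same two distances and on the energy, and see where the ring stands close to the finish: at 95% of the stretch of the path in which the bonds change the electronic energy at B3LYP-D3(BJ)/def2-SVP in the gas phase is 17.1 kcal/mol below the complex of the two partners, with N3-C6 at 1.59 Å (bond order 0.91), N8-C7 at 1.64 Å (0.87).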